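Notes for later. The forecaster could see the structures, the bonds that change, the level, the medium and what was asked, but it could see no number of the calculation.

The step as drawn: `[CH3:6][C:7](C)([O:9][C:1](N1C(=C(C#N)[C@H](c2ccc(OC)cc2)c2c1[nH]nc2-c1ccccc1)/N=C/OC(=O)C)=[O:5])C>>[OH:5][C:1](N1c2[nH]nc(-c3ccccc3)c2[C@H](C(C#N)=C1/N=C/OC(=O)C)c1ccc(cc1)OC)=[O:9].C[C:7](=[CH2:6])C`

The reaction is a loss of isobutene from a tert-butyl carbamate.

Reading the left side: C1 is double-bonded to O5 and single-bonded to O9. O9 is bonded to C7, the tertiary carbon of the tert-butyl group. C6 is one of the methyl carbons on C7, and H6 sits on C6. C1 is also bonded to a ring nitrogen. That nitrogen belongs to a six-membered ring fused to a pyrazole. The six-membered ring carries a cyano group and a methoxyphenyl group, and the pyrazole carries a phenyl group. These groups stand the same on both sides as drawn.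

Reading the right side: O5-H6 forms, O9-C7 breaks and C6-H6 breaks. C1-O5 drops to a single bond, C1-O9 becomes double, and C7-C6 becomes double in the second product.

The forecaster expected one concerted elimination in which O5 would take H6 from C6 as O9-C7 broke. It reasoned that the tertiary centre would stabilise positive charge. The forecaster expected O9-C7 to stretch far ahead of the proton transfer. It pictured a transition state close to a tight ion pair of a tert-butyl cation and a carboxylate-like anion. C6-H6 should stretch only moderately, with the hydrogen closer to carbon than to oxygen.

For the barrier, the forecaster reasoned that the electron-poor vinyl unit and the pyrazole ring would draw the nitrogen lone pair away from the carbonyl. It thought the carbamate would then behave more like a mixed anhydride or activated ester. It argued that the departing fragment would be a better leaving group, and that O5 would be slightly less basic. It expected the net effect to be a modest lowering against a simple alkyl carbamate. It also reasoned that charge separation would go unassisted in the gas phase, and it judged that this would keep the barrier up.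

Now to the calculation.

Behind geometries and energies stands a neural network potential, OrbMol v2. The potential was fitted to ωB97M-V with def2-TZVPD. Each electronic energy carries a correction from a small network taught on similar steps at the potential's target DFT level. Gas-phase electronic energy is meant, counted from the starting minimum. Bond orders are Wiberg values, from GFN2-xTB.

Take O9-C7. The optimised structures have an O9-C7 separation of 1.48 Å at the reactant end of the path and an O9-C7 distance of 2.42 Å at the saddle point. The forecast of 2.35 Å for O9-C7 came out 0.07 Å too short.

Next, the bond that H6 gives up. Here the computation gives C6-H6 of length 1.09 Å at the reactant end and a C6-H6 distance of 1.20 Å at the saddle point. The guess of 1.27 Å for C6-H6 ended up 0.07 Å too long.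

Over on the oxygen side, the new bond to H6 shows O5-H6 measuring 1.53 Å at the saddle and an O5-H6 distance of 0.98 Å at the end of the path.

The three drawn bonds at the saddle point carry a bond order of 0.09 for O9-C7 in the transition state, a bond order of 0.60 for C6-H6 and a bond order of 0.20 for O5-H6. The remaining three come out as a bond order of 1.42 for C1-O5, a bond order of 1.49 for C1-O9 and a bond order of 1.36 for C7-C6.

On to the energies. The step as a whole has a reaction energy that comes to 9.1 kcal/mol from the first minimum to the last, the products lying together as one complex. The climb comes out as a 35.9 kcal/mol barrier. The blind forecast of 35.0 kcal/mol for the barrier was 0.9 kcal/mol too low. A single starting conformer lies behind the barrier. Zero-point energy is left out of the electronic energies, while a hydrogen moves in this step.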